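Bonds to make in `COC(=O)[c:6]1[n:3][n:11][cH:9][n:10][n:4]1.c1cncc([C:5]#[CH:2])c1>>COC(=O)[C@@:6]12[N:3]=[N:11][C@@H:9]([N:10]=[N:4]1)[C:5](c1cccnc1)=[CH:2]2`: C6-C2 and C9-C5. As drawn, from left to right, this step is a Diels-Alder reaction of an azine with an alkyne. Neither side of the drawing has a bond that breaks outright.

Left side, the ring partner: `COC(=O)[c:6]1[n:3][n:11][cH:9][n:10][n:4]1`, a six-membered ring of four nitrogens and two carbons. C6 and C9 stand opposite each other in that ring, C6 bonded to N3 and N4, C9 bonded to N10 and N11. C6 carries the methyl ester group; C9 carries a hydrogen.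

Left side, the alkyne partner: `[CH:2]#[C:5]c1cccnc1`, a terminal alkyne on a pyridine ring. C5 is the alkyne carbon bonded to the pyridine ring, and C2 is the alkyne end, with its hydrogen. The pairing as drawn puts the ester-bearing C6 on the hydrogen-bearing C2, and the hydrogen-bearing C9 on the pyridine-bearing C5.

Right side: `COC(=O)[C@:6]12[CH:2]=[C:5](c3cccnc3)[C@H:9]([N:10]=[N:4]1)[N:11]=[N:3]2`, one bicyclic molecule. C6 and C9 are its bridgeheads, linked by three two-atom bridges: N3-N11, N4-N10 and C2-C5. C6 has four neighbours here: the ester carbon, N3, N4 and C2. C9 has its hydrogen, N10, N11 and C5. C2-C5, a triple bond in the alkyne, is a double bond in this product. N3-N11 and N4-N10 are drawn as double bonds, and C6-N3, C6-N4, C9-N10 and C9-N11 as single bonds.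

The two levels differ in how the energy is computed, not in the structures: the geometries are those of B3LYP-D3(BJ)/def2-SVP; each reaction energy is taken between the separate, relaxed molecules of the two sides; the energies are electronic, in the gas phase. This step's reaction energy reads -44.1 kcal/mol at B3LYP-D3(BJ)/def2-SVP and -39.5 kcal/mol at B3LYP-D3(BJ)/def2-TZVP, a shift of +4.6 kcal/mol. Over 182 counted steps of this class, the shift has its median at +5.2 kcal/mol; +4.1 kcal/mol to +6.1 kcal/mol holds eight of ten; this step, one of those counted, lies inside that span. With a further step of this class in hand, the estimate of the reaction energy at B3LYP-D3(BJ)/def2-TZVP is the value at B3LYP-D3(BJ)/def2-SVP plus 5.2 kcal/mol; 1.1 kcal/mol is the margin (how far that span reaches from its median); the margin is on the shift between the two levels alone, not on how accurate either level is. On this step: -44.1 kcal/mol plus 5.2 kcal/mol gives -38.9 kcal/mol, where B3LYP-D3(BJ)/def2-TZVP gives -39.5 kcal/mol; the difference, 0.6 kcal/mol, is inside the margin; taken over unchanged, the value at B3LYP-D3(BJ)/def2-SVP would lie 4.6 kcal/mol from the one at B3LYP-D3(BJ)/def2-TZVP.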